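`Cl[C:6]#[N+:3][O-:1].CO/[CH:5]=[CH:4]/C=O`

Five atoms form the ring in which the bonds change: O1, N3 and C6 of `Cl[C:6]#[N+:3][O-:1]`, and C5 and C4 of `CO/[CH:5]=[CH:4]/C=O`. Read from the drawings, C6-C5 forms and O1-C4 forms. C6-N3 drops to a double bond, and C5-C4 drops to a single bond. The product is `CO[C@H:5]1[C:6](Cl)=[N:3][O:1][C@@H:4]1C=O`, a five-membered ring that carries the chlorine, the methoxy group and the aldehyde group.

How high is the saddle point between them? And how high in which kind of energy, and by which method? Before any number can be read, its convention has to be known: unless something else is named, an energy here is an electronic energy at ωB97M-V/def2-TZVP on geometries from B3LYP-D3(BJ)/def2-SVP in the gas phase, and a barrier is counted from the separated molecules.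

On that footing the ring closure has a 13.0 kcal/mol barrier in electronic energy above the separated molecules at ωB97M-V/def2-TZVP//B3LYP-D3(BJ)/def2-SVP in the gas phase.

What does the zero-point energy do to it? In the calculation, going from electronic energy to electronic energy with zero-point energy at B3LYP-D3(BJ)/def2-SVP in the gas phase moves the barrier, counted from the separated molecules, by 0.7 kcal/mol, which counts as about the same. And the step to enthalpy? Here going from electronic energy to enthalpy at B3LYP-D3(BJ)/def2-SVP in the gas phase moves the barrier, counted from the separated molecules, by 0.3 kcal/mol, which counts as about the same.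

What is the figure once two molecules have to become one and the free energy is taken? The harmonic treatment yields a 27.1 kcal/mol barrier in free energy (harmonic, 1 atm) above the separated molecules at ωB97M-V/def2-TZVP//B3LYP-D3(BJ)/def2-SVP in the gas phase. How are the low modes handled? With the other treatment the computed value is a 26.4 kcal/mol barrier in free energy (low modes after Grimme, 1 atm) above the separated molecules at ωB97M-V/def2-TZVP//B3LYP-D3(BJ)/def2-SVP in the gas phase.

To which standard state do these free energies refer? For dissolved species the standard state is a fixed concentration of each species, where for a gas it is a fixed pressure. Referred to concentration, the harmonic number becomes a 25.2 kcal/mol barrier in free energy (harmonic, 1 M) above the separated molecules at ωB97M-V/def2-TZVP//B3LYP-D3(BJ)/def2-SVP in the gas phase. With both changes made, the saddle point stands at a 24.5 kcal/mol barrier in free energy (low modes after Grimme, 1 M) above the separated molecules at ωB97M-V/def2-TZVP//B3LYP-D3(BJ)/def2-SVP in the gas phase.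

What remains to be asked is the method, with the geometries held fixed. Side by side, the barrier in electronic energy above the separated molecules in the gas phase, always with the saddle point and the minima on both sides as optimised at B3LYP-D3(BJ)/def2-SVP, comes to 7.3 kcal/mol at B3LYP-D3(BJ)/def2-SVP, 4.7 kcal/mol at B3LYP-D3(BJ)/6-31G(d), 10.8 kcal/mol at B3LYP-D3(BJ)/def2-TZVP, 16.6 kcal/mol at M06-2X/def2-TZVP and 13.0 kcal/mol at ωB97M-V/def2-TZVP. Against the level of the geometry itself, going from B3LYP-D3(BJ)/def2-SVP to B3LYP-D3(BJ)/6-31G(d)//B3LYP-D3(BJ)/def2-SVP, in electronic energy in the gas phase, lowers the barrier, counted from the separated molecules, by 2.5 kcal/mol. With the other basis, going from B3LYP-D3(BJ)/def2-SVP to B3LYP-D3(BJ)/def2-TZVP//B3LYP-D3(BJ)/def2-SVP, in electronic energy in the gas phase, raises the barrier, counted from the separated molecules, by 3.5 kcal/mol. With the other functional, going from B3LYP-D3(BJ)/def2-SVP to M06-2X/def2-TZVP//B3LYP-D3(BJ)/def2-SVP, in electronic energy in the gas phase, raises the barrier, counted from the separated molecules, by 9.3 kcal/mol.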